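The bonds to be made and broken stand in the labels of `C[S:9](C)=O.Clc1ccc([C:2](=[O:1])[O:3][OH:7])cc1>>C[S:9](C)(=O)=[O:7].Clc1ccc([C:2]([OH:1])=[O:3])cc1`. S9-O7 forms and H7-O1 forms, while O7-H7 breaks and O7-O3 breaks. C2-O1 drops to a single bond and O3-C2 rises to a double bond. Atom by atom, O7 passes from O3 to S9, and H7 passes from O7 to O1. S9 carries two methyl groups and one oxygen on the left, and two methyl groups and two oxygens on the right. The chlorinated ring stays as drawn, and the peracid group becomes a carboxylic acid group. The step drawn here, read from left to right, is an oxidation of a sulfoxide to a sulfone by a peracid.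

Where does the energy of this step stand at the level of its own geometry? The saddle point and the minima on both sides were optimised at B3LYP-D3(BJ)/def2-SVP, and every other level named below is a single point on those geometries. For all that comes, barriers are counted from the separated molecules; unless something else is named they are given in electronic energy, in the gas phase, at B3LYP-D3(BJ)/def2-SVP. The calculation finds a barrier of 5.1 kcal/mol in electronic energy above the separated molecules at B3LYP-D3(BJ)/def2-SVP in the gas phase. The step as a whole comes with a reaction energy of -54.5 kcal/mol in electronic energy between the separate, relaxed molecules of the two sides at B3LYP-D3(BJ)/def2-SVP in the gas phase.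

What happens to these two numbers at a level that keeps the basis set and leaves out the dispersion term? Single points on the same structures yield a barrier of 8.4 kcal/mol in electronic energy above the separated molecules at B3LYP/def2-SVP//B3LYP-D3(BJ)/def2-SVP in the gas phase. For the whole step there is a reaction energy of -53.7 kcal/mol in electronic energy between the separate, relaxed molecules of the two sides at B3LYP/def2-SVP//B3LYP-D3(BJ)/def2-SVP in the gas phase. At B3LYP-D3(BJ)/def2-SVP, in electronic energy, the D3(BJ) dispersion term lowers the barrier, counted from the separated molecules, by 3.3 kcal/mol.

What does a change of basis set alone do to them? Two levels keep the dispersion term and use another basis set, B3LYP-D3(BJ)/6-31G(d) and B3LYP-D3(BJ)/def2-TZVP. The earlier of the two names brings a barrier of 4.2 kcal/mol in electronic energy above the separated molecules at B3LYP-D3(BJ)/6-31G(d)//B3LYP-D3(BJ)/def2-SVP in the gas phase. Beside it stands a reaction energy of -57.0 kcal/mol in electronic energy between the separate, relaxed molecules of the two sides at B3LYP-D3(BJ)/6-31G(d)//B3LYP-D3(BJ)/def2-SVP in the gas phase. Going from B3LYP-D3(BJ)/def2-SVP to B3LYP-D3(BJ)/6-31G(d)//B3LYP-D3(BJ)/def2-SVP, in electronic energy in the gas phase, moves the barrier, counted from the separated molecules, by 0.9 kcal/mol, which counts as about the same. The second name brings a barrier of 5.6 kcal/mol in electronic energy above the separated molecules at B3LYP-D3(BJ)/def2-TZVP//B3LYP-D3(BJ)/def2-SVP in the gas phase. The step as a whole now comes with a reaction energy of -70.3 kcal/mol in electronic energy between the separate, relaxed molecules of the two sides at B3LYP-D3(BJ)/def2-TZVP//B3LYP-D3(BJ)/def2-SVP in the gas phase. Going from B3LYP-D3(BJ)/def2-SVP to B3LYP-D3(BJ)/def2-TZVP//B3LYP-D3(BJ)/def2-SVP, in electronic energy in the gas phase, moves the barrier, counted from the separated molecules, by 0.5 kcal/mol, which counts as about the same.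

What remains is a pair of levels that share neither functional nor basis set with the geometry's own level. How high is the barrier on the same structures at each of them, and what is the reaction energy? Taking M06-2X/6-31G(d) to begin with, the calculation arrives at a barrier of 18.1 kcal/mol in electronic energy above the separated molecules at M06-2X/6-31G(d)//B3LYP-D3(BJ)/def2-SVP in the gas phase. For the two sides of the step it has a reaction energy of -59.4 kcal/mol in electronic energy between the separate, relaxed molecules of the two sides at M06-2X/6-31G(d)//B3LYP-D3(BJ)/def2-SVP in the gas phase. Going from B3LYP-D3(BJ)/def2-SVP to M06-2X/6-31G(d)//B3LYP-D3(BJ)/def2-SVP, in electronic energy in the gas phase, raises the barrier, counted from the separated molecules, by 13.0 kcal/mol.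

The last of the single points yields a barrier of 13.9 kcal/mol in electronic energy above the separated molecules at ωB97X-D/6-311+G(d,p)//B3LYP-D3(BJ)/def2-SVP in the gas phase. The whole step then carries a reaction energy of -59.6 kcal/mol in electronic energy between the separate, relaxed molecules of the two sides at ωB97X-D/6-311+G(d,p)//B3LYP-D3(BJ)/def2-SVP in the gas phase. Going from B3LYP-D3(BJ)/def2-SVP to ωB97X-D/6-311+G(d,p)//B3LYP-D3(BJ)/def2-SVP, in electronic energy in the gas phase, raises the barrier, counted from the separated molecules, by 8.8 kcal/mol.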